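Look at what sits on the reacting atoms of `C[C@@H:4]([F:5])[CH2:8][SiH3:9]`, and you will see a fluorine atom, F5, on C4, which also carries a methyl group and one hydrogen. Next door, C8 is a methylene carbon, and it carries the silyl group, with Si9 bearing three hydrogens. The reaction as drawn is `C[C@@H:4]([F:5])[CH2:8][SiH3:9]>>C[CH:4]=[CH2:8].[F:5][SiH3:9]`. The step drawn here, read from left to right, is a four-centre beta-elimination of a 2-substituted ethylsilane. Which bonds change? Two bonds break, C4-F5 and Si9-C8, and one forms, Si9-F5. Where does the fluorine end up? On silicon, and you are left with two molecules. In `[CH2:8]=[CH:4]C`, propene, C8-C4 rises to a double bond; in `[F:5][SiH3:9]`, fluorosilane, Si9 bears F5 in place of C8. On geometries from B3LYP-D3(BJ)/def2-SVP throughout: electronic energies in the gas phase, with barriers from the reactant at its lowest located minimum. -4.1 kcal/mol: by so much this step's barrier moves from B3LYP-D3(BJ)/def2-SVP, 33.5 kcal/mol, to B3LYP-D3(BJ)/def2-TZVP, 29.4 kcal/mol. Among the 114 steps of its class computed alike the median move is -2.5 kcal/mol; between -4.6 kcal/mol and -1.9 kcal/mol lie eight of ten: this step lies inside that span. What carries over to a next step computed alike is the barrier at B3LYP-D3(BJ)/def2-SVP plus the class's median, with an allowance of 2.1 kcal/mol, as an estimate of the barrier at B3LYP-D3(BJ)/def2-TZVP: the sum lay that near in eight of ten or more of the steps counted. With nothing added this step's barriers at B3LYP-D3(BJ)/def2-SVP and at B3LYP-D3(BJ)/def2-TZVP lie 4.1 kcal/mol apart; adding the median gives 31.0 kcal/mol and leaves 1.6 kcal/mol: within the allowance. The 114 steps counted do not include this step.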